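`C#[C:1][C:2](=O)[NH:8][C:6](N)=O`

The ring of atoms in which the bonds change has four members at the saddle point, C1, C2, N8 and C6, and the reaction as drawn is `C#[C:1][C:2](=O)[NH:8][C:6](N)=O>>C#[C:1][C:6](N)=O.O=[C:2]=[NH:8]`. In this step a carbon-carbon bond forms, a carbon-carbon bond breaks, a carbon-nitrogen bond breaks and a carbon-nitrogen single bond becomes a double bond; the steps of its class, steps that start from one molecule, taken from two public data sets and computed anew, all share this pattern of bonds between the same elements. In the steps of one class the same bonds change and the same ones share an atom; the members have at most 10 non-hydrogen atoms. The reactant `C#[C:1][C:2](=O)[NH:8][C:6](N)=O` is an open chain, a urea with an acyl group on one nitrogen. C1 is the inner carbon of a terminal alkyne, and its one single bond runs to the carbonyl carbon C2. C2 also bears a doubly bonded oxygen and is joined to N8. N8 carries one hydrogen and links C2 to C6. C6 is a further carbonyl carbon, with its own doubly bonded oxygen and an amino group. Two bonds break, C2-C1 and N8-C6, and the chain comes apart at both. C6-C1 forms as the new carbon-carbon bond. N8-C2 rises to a double bond. Two molecules come out of the one reactant. In the primary amide `C#[C:1][C:6](N)=O`, C6 now bears the alkyne carbon C1 where N8 stood. In isocyanic acid `[NH:8]=[C:2]=O`, C2 now bears two double bonds, one to N8 and one to oxygen, and N8 has C2 as its one heavy-atom neighbour. B3LYP-D3(BJ)/def2-SVP, gas phase, for energies, geometries and harmonic frequencies alike; in this class one molecule passes through the saddle point, and both barriers count from the minimum at the reactant end of the path. At absolute zero the vibrations still hold energy, the zero-point energy; its change up to the saddle point corrects the electronic barrier. -2.9 kcal/mol: that is the correction of this step, whose barrier is 75.5 kcal/mol in electronic energy and 72.6 kcal/mol with zero-point energy. In the 151 steps counted for this class the median correction is -3.2 kcal/mol, four in five from -4.2 kcal/mol to -2.4 kcal/mol; this step's correction lies inside that range. With 3.2 kcal/mol taken off, the electronic barrier met the barrier with zero-point energy within 1.0 kcal/mol in at least four of five counted steps; the same serves for a further step of the class. Here: 75.5 kcal/mol less 3.2 kcal/mol leaves 72.3 kcal/mol, against 72.6 kcal/mol computed: 0.3 kcal/mol apart, inside the margin.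

How often such an estimate holds was counted on some computed cases of the class; for further cases it may hold less often.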